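Which bonds change in the step `C[NH:3][C:1]1(NN)[NH:9][CH:6]1N>>[H]/[N:9]=[C:1](/NN)[CH:6](N)[NH:3]C`, and how high is its barrier? A class here gathers steps in which the same bonds change; in this step a carbon-nitrogen bond forms, two carbon-nitrogen bonds break and a carbon-nitrogen single bond becomes a double bond; its fellow members are steps that start from one molecule, from a public data set, recomputed here. Of a structure only the changing bonds, and which of them have an atom in common, decide on membership; 10 non-hydrogen atoms is the largest member's size. C6-N3 has to form, and C6-N9 and N3-C1 have to break, while C1-N9 rises to a double bond. The reactant is a single molecule built on an aziridine ring of three atoms: C1, N9 and C6. C1 is a ring carbon with no hydrogen, and outside the ring it carries two nitrogen substituents, a methylamino group through N3 and a hydrazinyl group. N9 is the ring nitrogen and bears one hydrogen. C6 bears one hydrogen and an amino group. N3 bears one hydrogen and the methyl group. The methylamino group shifts from C1 to the neighbouring ring carbon C6, and the ring opens. At the saddle point the reacting atoms form a ring of four atoms. The product is an open-chain imine, its imine carbon C1 carrying the hydrazinyl group, and C6 now carrying N3 beside the amino group and one hydrogen. Counted from the minimum at the reactant end of the path: electronic energies, gas phase, geometries from B3LYP-D3(BJ)/def2-SVP throughout. The barrier of this step: 41.4 kcal/mol at B3LYP-D3(BJ)/def2-SVP; 44.6 kcal/mol at ωB97M-V/def2-TZVP; the move, +3.2 kcal/mol. Its class, 162 steps computed alike, has a median of +0.1 kcal/mol for that change, with eight of ten from -2.4 kcal/mol to +4.5 kcal/mol: this step lies inside that span. A small median move, +0.1 kcal/mol: the allowance is what to mind; take the barrier at B3LYP-D3(BJ)/def2-SVP of a next step computed alike and add the median of its class; the barrier at ωB97M-V/def2-TZVP should lie within 4.4 kcal/mol of that: the sum lay that near in eight of ten or more of the steps counted. With nothing added this step's barriers at B3LYP-D3(BJ)/def2-SVP and at ωB97M-V/def2-TZVP lie 3.2 kcal/mol apart; adding the median gives 41.5 kcal/mol and leaves 3.1 kcal/mol: within the allowance. The 162 steps counted include this step.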